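What is the barrier of this step, and how does its number shift with the level of theory and the medium?

In `O=[N+]([O-])c1ccc([N:2]=[N+:4]=[N-:1])cc1.CO[C:8]#[CH:7]>>CO[c:8]1[n:1][n:4][n:2](-c2ccc([N+](=O)[O-])cc2)[cH:7]1`, N2 of the azide carries an aryl ring with a nitro group at the position opposite, N4 is the central nitrogen with a formal positive charge, and N1 is the terminal nitrogen with a formal negative charge. On the alkyne, C8 carries the methoxy group and C7 carries a hydrogen. As drawn, from left to right, this step is a 1,3-dipolar cycloaddition of an azide to an alkyne. Two bonds form, N2-C7 and N1-C8. The product ring has five atoms, three of them nitrogen and two of them carbon. In it the methoxy group stays on C8 and the aryl ring stays on N2.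

From these structures alone the forecaster reasoned that the nitro group would drain electron density from the azide and that the methoxy group would push density onto C7. Such a pairing should lower the barrier against a simple aryl azide with a bare alkyne. The forecaster judged that joining C7 to N2 would pay a little for an electronic mismatch. Counting from a complex of the partners should add some back as well. The forecaster reasoned that turning a weak cumulated azide and an alkyne pi bond into a triazole with two new sigma bonds would make the step downhill.

For the energies that follow, unless something else is named, an energy here is an electronic energy at ωB97M-V/def2-TZVP on geometries from B3LYP-D3(BJ)/def2-SVP in the gas phase and a barrier is counted from the complex of the two partners. The calculation gives a barrier of 25.5 kcal/mol above the complex of the two partners, in electronic energy at ωB97M-V/def2-TZVP//B3LYP-D3(BJ)/def2-SVP in the gas phase. The blind forecast of 25.0 kcal/mol for the barrier in electronic energy above the complex of the two partners at ωB97M-V/def2-TZVP//B3LYP-D3(BJ)/def2-SVP in the gas phase was 0.5 kcal/mol too low, which counts as a hit.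

The same geometries serve other levels of theory as well. On the geometries optimised at B3LYP-D3(BJ)/def2-SVP, the saddle point's and those of the minima on both sides, the barrier in electronic energy above the complex of the two partners in the gas phase comes to 19.9 kcal/mol at B3LYP-D3(BJ)/def2-SVP, 19.5 kcal/mol at B3LYP/6-31G(d), 18.7 kcal/mol at B3LYP-D3(BJ)/6-31G(d), 28.0 kcal/mol at M06-2X/def2-TZVP and 25.5 kcal/mol at ωB97M-V/def2-TZVP. Each of these can then be held against the level that supplied the geometries. Two of the other levels share one basis set. From B3LYP-D3(BJ)/def2-SVP to B3LYP/6-31G(d)//B3LYP-D3(BJ)/def2-SVP the barrier, counted from the complex of the two partners, moves by 0.4 kcal/mol: the two values count as about the same; both barriers are in electronic energy in the gas phase. From B3LYP-D3(BJ)/def2-SVP to B3LYP-D3(BJ)/6-31G(d)//B3LYP-D3(BJ)/def2-SVP the barrier, counted from the complex of the two partners, falls by 1.2 kcal/mol; both barriers are in electronic energy in the gas phase. The third comparison brings a different functional and a different basis set. From B3LYP-D3(BJ)/def2-SVP to M06-2X/def2-TZVP//B3LYP-D3(BJ)/def2-SVP the barrier, counted from the complex of the two partners, rises by 8.1 kcal/mol; both barriers are in electronic energy in the gas phase.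

The last variable is the medium, with two continuum models for each of two solvents. With the first solvent, going from the gas phase to a conductor-like polarizable continuum model of acetonitrile at B3LYP-D3(BJ)/def2-SVP, in electronic energy, raises the barrier, counted from the complex of the two partners, by 1.1 kcal/mol. Its second model gives a further comparison: going from the gas phase to the SMD (solvation model based on density) continuum model of acetonitrile at B3LYP-D3(BJ)/def2-SVP, in electronic energy, moves the barrier, counted from the complex of the two partners, by 0.4 kcal/mol: the two values count as about the same. With the other solvent, going from the gas phase to a conductor-like polarizable continuum model of toluene at B3LYP-D3(BJ)/def2-SVP, in electronic energy, moves the barrier, counted from the complex of the two partners, by 0.6 kcal/mol: the two values count as about the same. The remaining model completes the set: going from the gas phase to the SMD (solvation model based on density) continuum model of toluene at B3LYP-D3(BJ)/def2-SVP, in electronic energy, moves the barrier, counted from the complex of the two partners, by 0.5 kcal/mol: the two values count as about the same.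

The step leads to the triazole `COc1cn(-c2ccc([N+](=O)[O-])cc2)nn1`. The path gives a reaction energy that comes to -73.6 kcal/mol between the minima at the two ends of the path, in electronic energy at B3LYP-D3(BJ)/def2-SVP in the gas phase. It also gives a reaction energy that comes to -75.5 kcal/mol between the minima at the two ends of the path, in electronic energy at ωB97M-V/def2-TZVP//B3LYP-D3(BJ)/def2-SVP in the gas phase. The blind forecast of -63.0 kcal/mol for the reaction energy in electronic energy between the minima at the two ends of the path at ωB97M-V/def2-TZVP//B3LYP-D3(BJ)/def2-SVP in the gas phase was 12.5 kcal/mol too high.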